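I start from the drawing: `CS/[CH:6]=[CH:2]/[CH:8]=[CH2:4].Fc1cc(F)cc([CH:9]=[O:3])c1>>CS[C@H:6]1[CH:2]=[CH:8][CH2:4][C@H:9](c2cc(F)cc(F)c2)[O:3]1`. I read the groups first. C6 carries the methylthio group, so sulfur sits directly on one end of the four-carbon chain. C4, the other end, is a bare methylene. C9 is the aldehyde carbon, and it carries a phenyl ring with two fluorine atoms. O3 is the oxygen on C9. Now I pair the ends. C4-C9 forms. C6-O3 forms. That makes two new bonds. C9-O3 drops to a single bond. C4-C8 drops to a single bond, and so does C2-C6. C8-C2 rises to a double bond. The product is a ring of six atoms, and it keeps the sulfur group on C6.

As drawn, from left to right, this step is a hetero-Diels-Alder reaction of a diene with a heterodienophile.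

What would someone expect from the structures alone? The forecaster reasoned that a carbonyl should be a less willing partner than an alkene. It argued that the strong carbon-oxygen pi bond would leave the reaction energy less negative than for an alkene. The forecaster assumed that an uncatalysed addition of this type would need activation. It thought the thio donor and the fluorinated acceptor would temper that climb.

I commit to those two questions: how high, and how far down. The level is ωB97M-V/def2-TZVP//B3LYP-D3(BJ)/def2-SVP in the gas phase, the energies are given in electronic energy and a barrier is counted from the separated molecules, unless something else is named. The transition state computed for this step is the exo one; the endo one lies lower in energy. The calculation gives a barrier of 20.7 kcal/mol above the separated molecules, in electronic energy at ωB97M-V/def2-TZVP//B3LYP-D3(BJ)/def2-SVP in the gas phase. The blind forecast of 27.0 kcal/mol for the barrier in electronic energy above the separated molecules at ωB97M-V/def2-TZVP//B3LYP-D3(BJ)/def2-SVP in the gas phase lies 6.3 kcal/mol over the calculated value.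

Now I hold the structures fixed and swap the method. Level after level on the same structures (the saddle point and the minima on both sides, from B3LYP-D3(BJ)/def2-SVP), the barrier in electronic energy above the separated molecules in the gas phase reads 16.7 kcal/mol at B3LYP-D3(BJ)/def2-SVP, 25.4 kcal/mol at B3LYP/6-31G(d), 19.4 kcal/mol at M06-2X/6-311+G(d,p), 18.5 kcal/mol at M06-2X/6-31G(d) and 20.7 kcal/mol at ωB97M-V/def2-TZVP. I take the shifts one at a time. With B3LYP-D3(BJ)/def2-SVP as the reference, B3LYP/6-31G(d)//B3LYP-D3(BJ)/def2-SVP gives a barrier, counted from the separated molecules, that is 8.7 kcal/mol higher, in electronic energy in the gas phase. Next, with B3LYP-D3(BJ)/def2-SVP as the reference, M06-2X/6-311+G(d,p)//B3LYP-D3(BJ)/def2-SVP gives a barrier, counted from the separated molecules, that is 2.7 kcal/mol higher, in electronic energy in the gas phase. Then the third one: with B3LYP-D3(BJ)/def2-SVP as the reference, M06-2X/6-31G(d)//B3LYP-D3(BJ)/def2-SVP gives a barrier, counted from the separated molecules, that is 1.8 kcal/mol higher, in electronic energy in the gas phase.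

The medium comes last. I have two solvents to check, each under two models. For the first solvent, going from the gas phase to a conductor-like polarizable continuum model of acetonitrile at B3LYP-D3(BJ)/def2-SVP, in electronic energy, moves the barrier, counted from the separated molecules, by 0.8 kcal/mol: the two values count as about the same. Its second model is next: going from the gas phase to the SMD (solvation model based on density) continuum model of acetonitrile at B3LYP-D3(BJ)/def2-SVP, in electronic energy, moves the barrier, counted from the separated molecules, by 0.8 kcal/mol: the two values count as about the same. For the other solvent, going from the gas phase to a conductor-like polarizable continuum model of toluene at B3LYP-D3(BJ)/def2-SVP, in electronic energy, moves the barrier, counted from the separated molecules, by 0.4 kcal/mol: the two values count as about the same. I close the check with its second model: going from the gas phase to the SMD (solvation model based on density) continuum model of toluene at B3LYP-D3(BJ)/def2-SVP, in electronic energy, moves the barrier, counted from the separated molecules, by 0.7 kcal/mol: the two values count as about the same.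

Where does the step lead? The path ends with a reaction energy of -19.3 kcal/mol between the minima at the two ends of the path, in electronic energy at ωB97M-V/def2-TZVP//B3LYP-D3(BJ)/def2-SVP in the gas phase. The same path shows a reaction energy of -14.5 kcal/mol between the minima at the two ends of the path, in electronic energy at B3LYP-D3(BJ)/def2-SVP in the gas phase. The two sides show a reaction energy of -28.3 kcal/mol between the separate, relaxed molecules of the two sides, in electronic energy at ωB97M-V/def2-TZVP//B3LYP-D3(BJ)/def2-SVP in the gas phase. The blind forecast of -15.0 kcal/mol for the reaction energy in electronic energy between the separate, relaxed molecules of the two sides at ωB97M-V/def2-TZVP//B3LYP-D3(BJ)/def2-SVP in the gas phase lies 13.3 kcal/mol over the calculated value.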